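The first thing the forecaster saw was the step as drawn, `C=CC[N+:5](=[CH2:9])[O-:8].COC[C:6](C)=[CH2:7]>>C=CC[N:5]1[CH2:9][CH2:7][C@:6](C)(COC)[O:8]1`. As drawn, from left to right, this step is a 1,3-dipolar cycloaddition of a nitrone to an alkene. Of the two molecules, partner A is `C=CC[N+:5](=[CH2:9])[O-:8]`, which bears N5, O8 and C9, and partner B is `[CH2:7]=[C:6](C)COC`, which bears C6 and C7.

What has to change can be read off the drawing. Two bonds form, C9-C7 and O8-C6, and a five-membered ring closes through N5. C9-N5 and C7-C6 each drop to a single bond. C7 is a plain methylene end, whereas C6 carries a methyl group and a methoxymethyl group.

What shape should the transition state take? The forecaster reasoned that the oxygen end of partner A would attack the disubstituted carbon C6. It expected the bond to C6 to lag for that reason, while C9-C7 would be well advanced. The forecaster guessed a distance for each of the two bonds, with O8-C6 considerably the longer. The forecaster judged that the transition state would be central, given an unactivated alkene and a modest gap between the two bonds.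

How high should the barrier be? The forecaster reasoned that partner B was unactivated and should react sluggishly with partner A. It guessed a figure for the barrier above the complex of the two partners.

How long are the two new bonds at the saddle point? The optimised structure has C9-C7 at 2.17 Å at the transition state. The forecast of 2.20 Å for C9-C7 proved 0.03 Å too long, which counts as a hit. On the oxygen side the same structure shows O8-C6 at 2.17 Å. The forecast of 2.50 Å for O8-C6 proved 0.33 Å too long. The finished ring carries C9-C7 at 1.54 Å at the product end of the path and O8-C6 at 1.46 Å.

How far have the bonds come by then? For this question, charges are IAO charges and bond orders are Wiberg bond orders in the IAO basis, at B3LYP-D3(BJ)/def2-SVP. Along the path the bonds change in one stage. The new bonds stand at C9-C7 with a bond order of 0.40 at the transition state and O8-C6 with a bond order of 0.30. Among the bonds already present in the partners, the calculation has C9-N5 with a bond order of 1.37, C7-C6 with a bond order of 1.51 and N5-O8 with a bond order of 1.22. C9-C7 has covered 41% of the way to its product bond order, and O8-C6 has covered 33% of the way to its product bond order. The two forming bonds have made 37% of their change in bond order on average. As to the character of this saddle point, the blind forecast that the transition state would be central does not hold: this is an early transition state.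

Which frontier orbitals face each other? The gap from the HOMO of partner A to the LUMO of partner B at B3LYP-D3(BJ)/def2-SVP, 6.3 eV, and the gap from the HOMO of partner B to the LUMO of partner A at B3LYP-D3(BJ)/def2-SVP, 6.4 eV, are about the same. The charge carried by each partner at the saddle point comes out as a net charge of -0.01 e on partner A at the transition state and a net charge of 0.01 e on partner B at the transition state.

What remains is the energy. For all that comes now, the level is B3LYP-D3(BJ)/def2-TZVP//B3LYP-D3(BJ)/def2-SVP in the gas phase, the energies are given in enthalpy and a barrier is counted from the complex of the two partners, unless something else is named. What does reaching the saddle point cost each partner? The electronic distortion energy of partner B at B3LYP-D3(BJ)/def2-SVP in the gas phase, 8.8 kcal/mol, is smaller than that of partner A, 14.3 kcal/mol. The 14.3 kcal/mol of electronic energy to distort partner A, the 8.8 kcal/mol of electronic energy to distort partner B and the electronic interaction energy of -17.2 kcal/mol between them add up to the barrier of 5.9 kcal/mol in electronic energy above the separated molecules at B3LYP-D3(BJ)/def2-SVP in the gas phase. The step as a whole comes with a reaction energy of -17.7 kcal/mol between the minima at the two ends of the path, in enthalpy at B3LYP-D3(BJ)/def2-TZVP//B3LYP-D3(BJ)/def2-SVP in the gas phase.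

And the climb itself? In the calculation the step has a barrier that comes to 15.7 kcal/mol above the complex of the two partners, in enthalpy at B3LYP-D3(BJ)/def2-TZVP//B3LYP-D3(BJ)/def2-SVP in the gas phase. The blind forecast of 16.0 kcal/mol for the barrier in enthalpy above the complex of the two partners at B3LYP-D3(BJ)/def2-TZVP//B3LYP-D3(BJ)/def2-SVP in the gas phase proved 0.3 kcal/mol too high, which counts as a hit. For steps of this kind the more reliable ωB97M-V/def2-TZVP puts the reaction energy about 11 kcal/mol lower than B3LYP-D3(BJ)/def2-TZVP does, which would make it about -29 kcal/mol in enthalpy for this step.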